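Start with the groups. In `CC(C)/[N:3]=[CH:7]/[C:8](C(F)(F)F)=[N+:4]=[N-:1]>>CC(C)[n:3]1[cH:7][c:8](C(F)(F)F)[n:4][n:1]1` an isopropyl group sits on N3, C7 carries one hydrogen, and C8 bears the trifluoromethyl group and the diazo unit, whose inner nitrogen is N4 and whose terminal nitrogen is N1. N3 is doubly bonded to C7 and C7 is joined to C8, so N3 and N1 stand at the two ends of a chain of five atoms.

What does the drawing change? As drawn, from left to right, this step is a ring closure of an alpha-diazoimine to a 1,2,3-triazole. N3-N1 is the new bond, and it closes the chain. C7-C8 gains double-bond character. The product has a ring of five atoms. That ring carries the isopropyl group on N3 and the trifluoromethyl group on C8.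

Where do the structures of the path come from? The saddle point and the minima on both sides were optimised at B3LYP-D3(BJ)/def2-SVP, and every other level used here is a single point on those geometries. That leaves two open questions. How far does the barrier differ from level to level, and what do the barrier and the reaction energy come to at each level? They are taken in turn. For the energies, energies are given in electronic energy at B3LYP-D3(BJ)/def2-SVP in the gas phase and a barrier is counted from the minimum at the reactant end of the path, unless something else is named.

What does the dispersion term do at the level of the geometries? At B3LYP-D3(BJ)/def2-SVP, in electronic energy, the D3(BJ) dispersion term moves the barrier, counted from the minimum at the reactant end of the path, by 0.5 kcal/mol: the two values count as about the same.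

What do the two single points at M06-2X/6-311+G(d,p) and M06-2X/6-31G(d) do to the barrier of this step? For the first of them, set against B3LYP-D3(BJ)/def2-SVP, M06-2X/6-311+G(d,p)//B3LYP-D3(BJ)/def2-SVP raises the barrier, counted from the minimum at the reactant end of the path, by 3.7 kcal/mol; both barriers are in electronic energy in the gas phase. For the second, on the same structures, set against B3LYP-D3(BJ)/def2-SVP, M06-2X/6-31G(d)//B3LYP-D3(BJ)/def2-SVP raises the barrier, counted from the minimum at the reactant end of the path, by 3.1 kcal/mol; both barriers are in electronic energy in the gas phase.

And the remaining two levels, ωB97M-V/def2-TZVP and ωB97X-D/def2-SVP? On the same saddle point, set against B3LYP-D3(BJ)/def2-SVP, ωB97M-V/def2-TZVP//B3LYP-D3(BJ)/def2-SVP raises the barrier, counted from the minimum at the reactant end of the path, by 2.3 kcal/mol; both barriers are in electronic energy in the gas phase. The last of the shifts concerns the same saddle point again: set against B3LYP-D3(BJ)/def2-SVP, ωB97X-D/def2-SVP//B3LYP-D3(BJ)/def2-SVP raises the barrier, counted from the minimum at the reactant end of the path, by 1.4 kcal/mol; both barriers are in electronic energy in the gas phase.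

What, then, are the barriers themselves for closing N3-N1, level by level in the same order? For this saddle point, the barrier in electronic energy above the minimum at the reactant end of the path in the gas phase, always with the saddle point and the minima on both sides as optimised at B3LYP-D3(BJ)/def2-SVP, comes to 5.2 kcal/mol at B3LYP-D3(BJ)/def2-SVP, 5.7 kcal/mol at B3LYP/def2-SVP, 8.9 kcal/mol at M06-2X/6-311+G(d,p), 8.3 kcal/mol at M06-2X/6-31G(d), 7.5 kcal/mol at ωB97M-V/def2-TZVP and 6.6 kcal/mol at ωB97X-D/def2-SVP.

What lies between the two minima of the path, from the open chain to the ring? The calculation arrives at a reaction energy that comes to -25.9 kcal/mol between the minima at the two ends of the path, in electronic energy at B3LYP-D3(BJ)/def2-SVP in the gas phase. Next to it stands a reaction energy that comes to -25.1 kcal/mol between the minima at the two ends of the path, in electronic energy at B3LYP/def2-SVP//B3LYP-D3(BJ)/def2-SVP in the gas phase. The next single point brings a reaction energy that comes to -28.2 kcal/mol between the minima at the two ends of the path, in electronic energy at M06-2X/6-311+G(d,p)//B3LYP-D3(BJ)/def2-SVP in the gas phase. Its partner brings a reaction energy that comes to -30.3 kcal/mol between the minima at the two ends of the path, in electronic energy at M06-2X/6-31G(d)//B3LYP-D3(BJ)/def2-SVP in the gas phase. Then comes a reaction energy that comes to -29.7 kcal/mol between the minima at the two ends of the path, in electronic energy at ωB97M-V/def2-TZVP//B3LYP-D3(BJ)/def2-SVP in the gas phase. The series closes with a reaction energy that comes to -31.8 kcal/mol between the minima at the two ends of the path, in electronic energy at ωB97X-D/def2-SVP//B3LYP-D3(BJ)/def2-SVP in the gas phase.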